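Question: for the addition of `[CH:6]#[N+:4][O-:3]` to `CO[C:7]1=[CH:1]CCC1=O`, how does the barrier of one and the same saddle point differ among the levels applied to it?

At the saddle point the reacting atoms form a ring of five: C6, N4 and O3 from the small partner, C7 and C1 from the cyclic one. The labelled reaction is `[CH:6]#[N+:4][O-:3].CO[C:7]1=[CH:1]CCC1=O>>CO[C@:7]12C(=O)CC[C@H:1]1[O:3][N:4]=[CH:6]2`. In `[CH:6]#[N+:4][O-:3]` the carbon C6 is joined to N4 by a triple bond, N4 carries a formal positive charge and O3 a formal negative charge. In `CO[C:7]1=[CH:1]CCC1=O` the atoms C7 and C1 share a double bond inside the carbocycle; C7 bears the methoxy group and sits next to the keto carbon, while C1 bears a hydrogen. Two bonds form: C6-C7 forms and O3-C1 forms. C7-C1 drops to a single bond. In the product `CO[C@@:7]12[CH:6]=[N:4][O:3][C@@H:1]1CCC2=O` N4 is joined to C6 by a double bond, the formal charges are gone, and the new heterocycle shares the C7 and C1 atoms with the carbocycle.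

The saddle point and the minima on both sides of it were optimised at B3LYP-D3(BJ)/def2-SVP in the gas phase. Every further level enters as a single point on those geometries. What is open is this: how high is the barrier at the level of the geometries, in which direction does each further level shift it, and by how much?

The convention comes before any energy: barriers are counted from the separated molecules; unless something else is named they are given in electronic energy, in the gas phase, at B3LYP-D3(BJ)/def2-SVP.

The shifts are taken in the order of the level names, beginning with the two levels that share the name of the geometry level's functional. For the variant that lacks the dispersion term, going from B3LYP-D3(BJ)/def2-SVP to B3LYP/6-31G(d)//B3LYP-D3(BJ)/def2-SVP, in electronic energy in the gas phase, raises the barrier, counted from the separated molecules, by 5.0 kcal/mol. With the dispersion term kept, going from B3LYP-D3(BJ)/def2-SVP to B3LYP-D3(BJ)/6-31G(d)//B3LYP-D3(BJ)/def2-SVP, in electronic energy in the gas phase, lowers the barrier, counted from the separated molecules, by 2.2 kcal/mol. Next come the two levels of the other family. For the one with the compact basis name, going from B3LYP-D3(BJ)/def2-SVP to M06-2X/6-31G(d)//B3LYP-D3(BJ)/def2-SVP, in electronic energy in the gas phase, raises the barrier, counted from the separated molecules, by 3.6 kcal/mol. For the one with diffuse and polarisation functions in its name, going from B3LYP-D3(BJ)/def2-SVP to M06-2X/6-311+G(d,p)//B3LYP-D3(BJ)/def2-SVP, in electronic energy in the gas phase, raises the barrier, counted from the separated molecules, by 5.5 kcal/mol.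

Now the barriers themselves. The starting value of all four shifts is a 13.0 kcal/mol barrier in electronic energy above the separated molecules at B3LYP-D3(BJ)/def2-SVP in the gas phase. On the same geometries the second level has an 18.0 kcal/mol barrier in electronic energy above the separated molecules at B3LYP/6-31G(d)//B3LYP-D3(BJ)/def2-SVP in the gas phase. With the dispersion term the calculation finds a 10.8 kcal/mol barrier in electronic energy above the separated molecules at B3LYP-D3(BJ)/6-31G(d)//B3LYP-D3(BJ)/def2-SVP in the gas phase. In the other family the result is a 16.7 kcal/mol barrier in electronic energy above the separated molecules at M06-2X/6-31G(d)//B3LYP-D3(BJ)/def2-SVP in the gas phase. The remaining level has an 18.6 kcal/mol barrier in electronic energy above the separated molecules at M06-2X/6-311+G(d,p)//B3LYP-D3(BJ)/def2-SVP in the gas phase.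

The reaction energies take the same order. The geometry level returns a reaction energy in electronic energy between the separate, relaxed molecules of the two sides at B3LYP-D3(BJ)/def2-SVP in the gas phase that comes to -33.0 kcal/mol. The second level has a reaction energy in electronic energy between the separate, relaxed molecules of the two sides at B3LYP/6-31G(d)//B3LYP-D3(BJ)/def2-SVP in the gas phase that comes to -31.4 kcal/mol. The third has a reaction energy in electronic energy between the separate, relaxed molecules of the two sides at B3LYP-D3(BJ)/6-31G(d)//B3LYP-D3(BJ)/def2-SVP in the gas phase that comes to -37.7 kcal/mol. The fourth has a reaction energy in electronic energy between the separate, relaxed molecules of the two sides at M06-2X/6-31G(d)//B3LYP-D3(BJ)/def2-SVP in the gas phase that comes to -43.6 kcal/mol. The fifth has a reaction energy in electronic energy between the separate, relaxed molecules of the two sides at M06-2X/6-311+G(d,p)//B3LYP-D3(BJ)/def2-SVP in the gas phase that comes to -39.1 kcal/mol.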